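Note to self, groups at the reacting atoms straight off the drawing: `[CH3:5][OH:9].C/[N:3]=[CH:4]/c1ccc(F)cc1>>[CH2:5]=[O:9].C[NH:3][CH2:4]c1ccc(F)cc1`. The step drawn here, read from left to right, is an uncatalysed transfer of two hydrogens from an alcohol to an imine. The alcohol is methanol, `[CH3:5][OH:9]`: C5 carries three hydrogens, H5 among them, and its oxygen, O9, carries H9. The imine is `C/[N:3]=[CH:4]/c1ccc(F)cc1`. Its nitrogen, N3, bears a methyl group, and its carbon, C4, bears one hydrogen and a phenyl ring with fluorine para to C4. H5 passes from C5 to C4: H5-C5 breaks and H5-C4 forms. H9 passes from O9 to N3: O9-H9 breaks and H9-N3 forms. C5-O9 rises to a double bond, and C4-N3 drops to a single bond. C5 ends up as the carbon of formaldehyde, `C=O`, bearing two hydrogens. The other product is the amine `C[NH:3][CH2:4]c1ccc(F)cc1`, in which C4 is a methylene carbon between N3 and the ring. The geometries are those optimised in the gas phase, and a solvent model enters by single-point energies on them; as its zero a barrier has the separated molecules; one level serves throughout, B3LYP-D3(BJ)/def2-SVP, and the energies are electronic. For this step a barrier of 21.4 kcal/mol in the gas phase stands beside one of 21.8 kcal/mol in a conductor-like polarizable continuum model of toluene; that makes a shift of +0.4 kcal/mol. Taking the 167 counted steps of the class together, the median of the shifts is +0.8 kcal/mol, and +0.4 kcal/mol to +1.1 kcal/mol is the span of eight in ten; this step, itself counted, lies at the lower edge of that span. For a further step that belongs to this class, add 0.8 kcal/mol to the value in the gas phase, and the result estimates that step's barrier in the conductor-like model of toluene; the margin that goes with the estimate is 0.4 kcal/mol, the farthest that the span runs from its median; the margin is as wide as the shift scatters in the class and says nothing of a model's accuracy. Carried out on this step, the rule gives 21.4 kcal/mol plus 0.8 kcal/mol, that is 22.2 kcal/mol; computed in the conductor-like model of toluene, the barrier is 21.8 kcal/mol, and that leaves 0.4 kcal/mol, inside the margin; the barrier in the gas phase, left as it is, lies just as far from the value computed in the conductor-like model of toluene, 0.4 kcal/mol. B3LYP-D3(BJ)/def2-SVP puts this step's gas-phase barrier too low: on the same geometries ωB97M-V/def2-TZVP gives 31.5 kcal/mol.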